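How high is the barrier in the step `CC(C)/[CH:6]=[S+:2]/[O-:5].CC(=O)[C:9](C)=[CH2:3]>>CC(=O)[C@:9]1(C)[O:5][S:2][C@@H:6](C(C)C)[CH2:3]1`, and what does its transition state look like?

Let us begin with someone who had only the structures to look at. The forecaster thought that C6 would be the nucleophilic end of the three-atom unit and that it would seek out C3. It reasoned that the acetyl group would make C3 electrophilic.

Before we follow that thought further, let us read the drawing carefully. The step drawn here, read from left to right, is a 1,3-dipolar cycloaddition of a sulfine (a thiocarbonyl oxide) to an alkene. Partner A is `CC(C)/[CH:6]=[S+:2]/[O-:5]`, which bears S2, O5 and C6, and partner B is `[CH2:3]=[C:9](C)C(C)=O`, which bears C3 and C9. C6 carries the isopropyl group and is double-bonded to S2, and S2 bears O5. In the other molecule, C9 carries a methyl group and an acetyl group, and its double bond runs to the methylene end, C3. Two bonds form, C6-C3 and O5-C9. C6-S2 drops to a single bond, and so does C3-C9. The product is a ring of five atoms: O5, S2, C6, C3 and C9.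

Now back to the forecaster's reasoning. The forecaster reasoned that O5 would be the less reactive end. It also reasoned that O5 would have to reach a carbon with two substituents on it, one that would become quaternary. Both effects should hold O5-C9 back, and C6-C3 should be markedly shorter at the transition state. The forecaster guessed a length for each of these two bonds. Because those lengths should still be long and the pi systems largely intact, the transition state should lie early. The forecaster reasoned that bringing O5 up to C9 would add to the cost somewhat. It also reasoned that a good polarity match would keep the barrier in check, and it guessed a value for that barrier.

Now let us take the calculation one item at a time, starting with the geometry you asked about. The optimised saddle point has C6-C3 at 2.08 Å at the transition state, and the forecast of 2.20 Å for C6-C3 is 0.12 Å longer than the calculated value and counts as a hit. At the oxygen end of the new ring, the structure shows O5-C9 at 2.42 Å, and the forecast of 2.45 Å for O5-C9 is 0.03 Å longer than the calculated value and counts as a hit. For comparison, the finished ring has C6-C3 at 1.55 Å at the product end of the path and O5-C9 at 1.43 Å.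

Lengths are one measure, and bond orders give us another. For these next numbers, bond orders are Wiberg bond orders in the IAO basis and charges are IAO charges, at B3LYP-D3(BJ)/def2-SVP. The saddle point carries a C6-C3 bond order of 0.45 at the transition state and an O5-C9 bond order of 0.20. Within the two partners, the same structure has a C6-S2 bond order of 1.28, a C3-C9 bond order of 1.46 and an S2-O5 bond order of 1.16. C6-C3 has covered 45% of the way to its product bond order, and O5-C9 has covered 21% of the way to its product bond order. Along the path C6-C3 changes before O5-C9, and along the path the bonds change in one stage. On average the two forming bonds stand at 33% of their change in bond order at the transition state. The blind forecast that the transition state would be early holds: the saddle point is early.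

That leaves the energy. Barriers are counted from the separated molecules; unless something else is named they are given in electronic energy, in the gas phase, at ωB97M-V/def2-TZVP//B3LYP-D3(BJ)/def2-SVP. The transition state computed for this step is the exo one. The step as a whole carries a -38.1 kcal/mol reaction energy in electronic energy between the separate, relaxed molecules of the two sides at ωB97M-V/def2-TZVP//B3LYP-D3(BJ)/def2-SVP in the gas phase. Reaching the saddle point costs each partner a change of shape, and the electronic distortion energy of partner A at B3LYP-D3(BJ)/def2-SVP in the gas phase, 12.9 kcal/mol, is larger than that of partner B, 10.2 kcal/mol. Set against this distortion is an electronic interaction energy of -21.0 kcal/mol between the two distorted partners at the transition state at B3LYP-D3(BJ)/def2-SVP in the gas phase. The 12.9 kcal/mol of electronic energy to distort partner A, the 10.2 kcal/mol of electronic energy to distort partner B and the electronic interaction energy of -21.0 kcal/mol between them add up to the barrier of 2.1 kcal/mol in electronic energy above the separated molecules at B3LYP-D3(BJ)/def2-SVP in the gas phase. For the height you asked about, the calculation arrives at a barrier in electronic energy above the separated molecules at ωB97M-V/def2-TZVP//B3LYP-D3(BJ)/def2-SVP in the gas phase that comes to 13.8 kcal/mol. The blind forecast of 13.0 kcal/mol for the barrier in electronic energy above the separated molecules at ωB97M-V/def2-TZVP//B3LYP-D3(BJ)/def2-SVP in the gas phase lies 0.8 kcal/mol under the calculated value and counts as a hit.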